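`C[C@@H:4]1[CH:9]=[CH:8][O:6]1`

Look at the bonds O6-C4, O6-C8, C9-C4 and C8-C9 in `C[C@@H:4]1[CH:9]=[CH:8][O:6]1>>C/[CH:4]=[CH:9]/[CH:8]=[O:6]`. As drawn, from left to right, this step is a four-electron ring opening of a 2H-oxete. Which of these four has to be broken outright? O6-C4 breaks, and no bond forms between atoms that stood apart in the reactant. What happens to the other three? O6-C8 rises to a double bond, C9-C4 rises to a double bond, and C8-C9 drops to a single bond.

What are you looking at on the left? You have a four-membered ring of three carbons and one oxygen, carrying one double bond. Walk round it with me: O6 is bonded to C4 and to C8, C8 is double-bonded to C9, and C9 is bonded to C4. What sits at each of these atoms? C4 is the one saturated ring carbon: it bears a methyl group and a hydrogen, and it is a stereocentre as drawn. C8 and C9 bear one hydrogen each. O6 carries nothing beyond its two ring bonds. The methyl group is the one substituent on the ring.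

And on the right? You now have an open chain of four carbons, and that chain is an aldehyde. C8 bears its hydrogen and ends the chain, with O6 as its carbonyl oxygen. The double bond C9-C4 is drawn trans, with the methyl group on C4 and C8 on C9 across it, and C4 is no longer a stereocentre.

Barriers from the reactant at its lowest located minimum, in electronic energy, in the gas phase, on geometries optimised at B3LYP-D3(BJ)/def2-SVP. This step's barrier reads 23.0 kcal/mol at B3LYP-D3(BJ)/def2-SVP and 25.7 kcal/mol at ωB97M-V/def2-TZVP, a move by +2.7 kcal/mol. That move has a median of +3.3 kcal/mol in its class (206 steps computed alike) and runs from +2.5 kcal/mol to +4.7 kcal/mol in eight of ten: this step lies inside that span. A next step of this class computed alike: its barrier at B3LYP-D3(BJ)/def2-SVP plus the class's median, give or take 1.4 kcal/mol, is what to expect at ωB97M-V/def2-TZVP: it held in eight of ten or more of these steps. For this step too the sum came within the allowance: 26.3 kcal/mol, 0.6 kcal/mol from its barrier at ωB97M-V/def2-TZVP.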